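All four paths start from the same pair: the dipole `C/[N+:5]([CH2-:6])=[CH:3]/[C:2](C)=O` and the alkene `COC[CH:8]=[CH2:4]`. In the dipole, N5 is the middle atom and carries a methyl group, C3 carries the carbonyl group at C2, and C6 is a methylene end. In the alkene, C8 carries the methoxymethyl group and C4 is the unsubstituted end. Every path joins the dipole's two ends, C3 and C6, to the two alkene carbons, so two bonds form in each path and C8-C4 drops to a single bond, as does N5-C3. Each product is a five-membered ring holding one nitrogen.

The fork has two parts. Part one is which carbon meets which: either C3-C8 and C6-C4 form, or C3-C4 and C6-C8 form. The C3-C8 option joins the two substituted carbons, and the C3-C4 option keeps them apart. Part two is the shape of the transition state, endo or exo: in endo the methoxymethyl group on the alkene points to the side of the dipole's middle atom, in exo away from it. All four transition states are s-cis at the carbonyl group on C3.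

Crossing the two parts gives four names: the endo substituted carbons bonded path, giving `COC[C@H]1CCN(C)[C@@H]1C(C)=O`; the exo substituted carbons apart path, giving `COC[C@H]1C[C@@H](C(C)=O)N(C)C1`; the exo substituted carbons bonded path, giving `COC[C@H]1CCN(C)[C@H]1C(C)=O`; and the endo substituted carbons apart path, giving `COC[C@@H]1C[C@@H](C(C)=O)N(C)C1`.

Open questions for each path: how far have the two new bonds come at the transition state, and how high is the barrier? And can the calculation separate the paths at all?

Convention for everything on bond change and charge below: the bond orders are of Wiberg's kind, in the IAO basis and the charges are IAO charges, at B3LYP-D3(BJ)/def2-SVP.

Start with the endo substituted carbons bonded path, where C3 meets C8 and C6 meets C4. How far have its two new bonds come? C3-C8 stands at 22% of its change in bond order at the transition state of the endo substituted carbons bonded path, and C6-C4 stands at 34% of its change in bond order. For the alkene carbons the calculation has C8 with a charge of -0.15 e and C4 with a charge of -0.31 e.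

Time for energies. What follows is electronic energy at ωB97M-V/def2-TZVP on geometries from B3LYP-D3(BJ)/def2-SVP in the gas phase, with each barrier counted from the separated molecules, wherever nothing else is named. This path has a barrier on the endo substituted carbons bonded path of 3.5 kcal/mol in electronic energy above the separated molecules at ωB97M-V/def2-TZVP//B3LYP-D3(BJ)/def2-SVP in the gas phase.

Next up is the exo substituted carbons apart path, where C3 meets C4 and C6 meets C8. C3-C4 stands at 24% of its change in bond order at the transition state of the exo substituted carbons apart path, and C6-C8 stands at 35% of its change in bond order. Its alkene carbons appear as C4 with a charge of -0.30 e and C8 with a charge of -0.17 e. It has a barrier on the exo substituted carbons apart path of 3.9 kcal/mol in electronic energy above the separated molecules at ωB97M-V/def2-TZVP//B3LYP-D3(BJ)/def2-SVP in the gas phase.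

The exo substituted carbons bonded path pairs the atoms as C3 with C8 and C6 with C4 again. C3-C8 stands at 23% of its change in bond order at the transition state of the exo substituted carbons bonded path, and C6-C4 stands at 39% of its change in bond order. The alkene carbons here are C8 with a charge of -0.14 e and C4 with a charge of -0.30 e. This one has a barrier on the exo substituted carbons bonded path of 3.3 kcal/mol in electronic energy above the separated molecules at ωB97M-V/def2-TZVP//B3LYP-D3(BJ)/def2-SVP in the gas phase.

Then the endo substituted carbons apart path, with C3 meeting C4 and C6 meeting C8. C3-C4 stands at 25% of its change in bond order at the transition state of the endo substituted carbons apart path, and C6-C8 stands at 36% of its change in bond order. Its alkene carbons appear as C4 with a charge of -0.30 e and C8 with a charge of -0.18 e. It comes to a barrier on the endo substituted carbons apart path of 4.8 kcal/mol in electronic energy above the separated molecules at ωB97M-V/def2-TZVP//B3LYP-D3(BJ)/def2-SVP in the gas phase.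

Now the verdict, beginning with the two paths that join C3 to C8: the barrier in electronic energy above the separated molecules at ωB97M-V/def2-TZVP//B3LYP-D3(BJ)/def2-SVP in the gas phase of the exo substituted carbons bonded path and that of the endo substituted carbons bonded path lie 0.2 kcal/mol apart, which counts as about the same. On that pair, the exo substituted carbons bonded path and the endo substituted carbons bonded path lie too close to name a winner.

Setting the two exo paths beside each other, the barrier in electronic energy above the separated molecules at ωB97M-V/def2-TZVP//B3LYP-D3(BJ)/def2-SVP in the gas phase on the exo substituted carbons bonded path, 3.3 kcal/mol, and that on the exo substituted carbons apart path, 3.9 kcal/mol, are about the same. For the two endo paths, the barrier in electronic energy above the separated molecules at ωB97M-V/def2-TZVP//B3LYP-D3(BJ)/def2-SVP in the gas phase on the endo substituted carbons bonded path, 3.5 kcal/mol, is lower than that on the endo substituted carbons apart path, 4.8 kcal/mol. One cross pairing is worth writing down too: from the endo substituted carbons apart path to the exo substituted carbons bonded path the barrier in electronic energy above the separated molecules at ωB97M-V/def2-TZVP//B3LYP-D3(BJ)/def2-SVP in the gas phase goes down by 1.5 kcal/mol, from 4.8 kcal/mol to 3.3 kcal/mol. Over the whole series there is a range of 1.5 kcal/mol between the lowest and the highest value of the barrier in electronic energy above the separated molecules at ωB97M-V/def2-TZVP//B3LYP-D3(BJ)/def2-SVP in the gas phase in the series.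

And where do the transition states stand along their paths? The transition state is early in all four paths.

The product side still needs a look. In rising order of the reaction energy in electronic energy between the separate, relaxed molecules of the two sides at ωB97M-V/def2-TZVP//B3LYP-D3(BJ)/def2-SVP in the gas phase: the endo substituted carbons bonded path, -59.4 kcal/mol; the endo substituted carbons apart path, -58.2 kcal/mol, and the exo substituted carbons apart path, -57.7 kcal/mol, and the exo substituted carbons bonded path, -57.7 kcal/mol, about the same.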